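What can be read off the drawing alone, `COC(=O)[c:6]1nc[cH:8][n:3][n:9]1.C1CC1[C:7]#[CH:4]>>COC(=O)[c:6]1nc[cH:8][cH:4][c:7]1C1CC1.[N:3]#[N:9]`, before anything is computed? The forecaster reasoned from the ring first, and it judged that three ring nitrogens and the ester group on C6 would make that triazine electrophilic. The alkyne should then be the nucleophilic partner. The forecaster argued that the cyclopropyl group on C7 would polarize the triple bond and would leave the terminal carbon C4 as the nucleophilic end. It reasoned that this complementary polarization would make C8-C4 fairly short at the saddle point. The breaking bonds should still be intact there. N3-C8 in particular should stay near its length in the ring. The forecaster judged the whole step strongly exothermic and expected an early saddle point. It reasoned that the ester group and the cyclopropyl group would both lower the barrier. It guessed a figure for that barrier from these considerations.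

Each of those claims needs its own test, and the test needs a clear statement of what is being tested. As drawn, from left to right, this step is a Diels-Alder reaction of a triazine or pyridazine with an alkyne in which dinitrogen leaves in the same kinetic step. From the saddle point the path followed at this level leads down to the aromatic ring and N2 and passes the bicyclic adduct's geometry without stopping at a minimum. Partner A is `COC(=O)[c:6]1nc[cH:8][n:3][n:9]1`, which bears N3, C6, C8 and N9, and partner B is `[CH:4]#[C:7]C1CC1`, which bears C4 and C7.

What does the drawing settle by itself? The ring of partner A has six members, and N3 and N9 are neighbours in it. C6 bears the ester group, C8 bears a hydrogen, C4 is the terminal alkyne carbon and C7 bears the cyclopropyl group. C6-C7 and C8-C4 form, C6-N9 and N3-C8 break, and N3 and N9 leave as dinitrogen. The product ring is six-membered as well and holds one nitrogen.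

What has to be known next is the geometry of the saddle point, one bond at a time. Take the new bond at C8. The optimised structure has C8-C4 at 2.00 Å at the transition state. The forecast of 2.12 Å for C8-C4 is 0.12 Å longer than the calculated value and counts as a hit. What does that bond reach at the end of the path? Next comes C8-C4 at 1.39 Å at the product end of the path. And the second new bond? The saddle point has C6-C7 at 2.44 Å at the transition state, and then C6-C7 at 1.42 Å at the product end of the path.

Now the bonds that break. The starting ring has N3-C8 at 1.33 Å at the reactant end of the path, and the saddle point has N3-C8 at 1.39 Å at the transition state. The forecast of 1.38 Å for N3-C8 is 0.01 Å shorter than the calculated value and counts as a hit. The same question goes to C6-N9: the starting ring has C6-N9 at 1.33 Å at the reactant end of the path, and the saddle point has C6-N9 at 1.38 Å at the transition state.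

Geometry alone says nothing about cost, so a convention has to be fixed. Unless something else is named, an energy here is an electronic energy at M06-2X/def2-TZVP on geometries from B3LYP-D3(BJ)/def2-SVP in the gas phase, and a barrier is counted from the separated molecules. Which pair of frontier orbitals lies closer? The gap from the HOMO of partner A to the LUMO of partner B at B3LYP-D3(BJ)/def2-SVP, 7.6 eV, is larger than the gap from the HOMO of partner B to the LUMO of partner A at B3LYP-D3(BJ)/def2-SVP, 4.4 eV. What must be paid to reach the saddle point, and what comes back? The 21.6 kcal/mol of electronic energy to distort partner A, the 12.3 kcal/mol of electronic energy to distort partner B and the electronic interaction energy of -18.7 kcal/mol between them add up to the barrier of 15.2 kcal/mol in electronic energy above the separated molecules at B3LYP-D3(BJ)/def2-SVP in the gas phase. How much of that height depends on the method? On the geometries optimised at B3LYP-D3(BJ)/def2-SVP, the saddle point's and those of the minima on both sides, the barrier in electronic energy above the separated molecules in the gas phase comes to 15.2 kcal/mol at B3LYP-D3(BJ)/def2-SVP, 24.5 kcal/mol at B3LYP/6-31G(d), 19.0 kcal/mol at M06-2X/6-311+G(d,p), 19.2 kcal/mol at ωB97X-D/def2-SVP and 21.0 kcal/mol at M06-2X/def2-TZVP. The blind forecast of 24.0 kcal/mol for the barrier in electronic energy above the separated molecules at M06-2X/def2-TZVP//B3LYP-D3(BJ)/def2-SVP in the gas phase lies 3.0 kcal/mol over the calculated value.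

What separates the two ends of the step in energy? Here the calculation has a -101.6 kcal/mol reaction energy in electronic energy between the separate, relaxed molecules of the two sides at M06-2X/def2-TZVP//B3LYP-D3(BJ)/def2-SVP in the gas phase.

One question remains: where on the path does the saddle point stand? Lengths alone leave that open, so a second measure is needed. The bond orders are of Wiberg's kind, in the IAO basis and the charges are IAO charges, at B3LYP-D3(BJ)/def2-SVP. For the new bonds, the bond order of C8-C4 at the transition state, 0.44, is larger than that of C6-C7, 0.23. For the breaking bonds, the bond order of C6-N9 at the transition state, 1.25, and that of N3-C8, 1.22, are about the same. Two further bonds deserve a look, and the saddle point has an N9-N3 bond order of 1.62 at the transition state and a C7-C4 bond order of 2.41. How far has each changing bond come? C8-C4 has covered 30% of the way to its product bond order, and C6-C7 has covered 17% of the way to its product bond order. On the breaking side, N3-C8 has covered 18% of the way to its product bond order, and C6-N9 has covered 13% of the way to its product bond order. The four forming and breaking bonds have made 20% of their change in bond order on average. The blind forecast that the transition state would be early holds: the saddle point is early.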